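`Fc1ccccc1[C:4]#[N+:7][S-:8].C[C:2]#[C:3]Br>>C[c:2]1[s:8][n:7][c:4](-c2ccccc2F)[c:3]1Br`

`Fc1c(F)c(F)c([C:4]#[N+:7][S-:8])c(F)c1F.C[C:2]#[C:3]Br>>C[c:2]1[s:8][n:7][c:4](-c2c(F)c(F)c(F)c(F)c2F)[c:3]1Br`

Each of the two reactions drawn here, read from left to right, is a 1,3-dipolar cycloaddition of a nitrile sulfide to an alkyne.

What stays the same in both reactions is the alkyne, the three-atom chain that adds to it, and the pair of bonds that form. The alkyne carries a methyl group on C2 and a bromine atom on C3. The nitrile sulfide in each reaction has the chain C4, N7, S8, with C4 triply bonded to N7, a formal positive charge on N7 and a formal negative charge on S8. Two bonds form, C4-C3 and S8-C2, and no bond is drawn as breaking. C4-N7 and C3-C2, each drawn triple in its reactant, remain as ring bonds in the product, and the bond between sulfur and nitrogen stays in place. One group is changed, and it sits directly on C4, an atom at which a new bond forms. In the 2-fluorophenyl member that group is a benzene ring with one fluorine atom, on the ring carbon next to the one bonded to C4. In the pentafluorophenyl member it is a benzene ring with fluorine atoms on all five remaining ring positions. Each product holds a five-membered isothiazole ring. Around it run S8, N7, C4, C3 and C2, with the aryl group on C4, the bromine atom on C3 and the methyl group on C2. The two products differ in that aryl group alone.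

The barriers are given in electronic energy, in the gas phase; the two barriers have the same kind of zero: the separated molecules; the geometries come from B3LYP-D3(BJ)/def2-SVP for both levels; no lower barrier is named where the two lie within 1.0 kcal/mol.

At B3LYP-D3(BJ)/def2-SVP the barrier is 8.8 kcal/mol for the 2-fluorophenyl member and 7.6 kcal/mol for the pentafluorophenyl member, a gap of 1.2 kcal/mol with the pentafluorophenyl member as the lower.

For the 2-fluorophenyl member the barrier at B3LYP-D3(BJ)/def2-TZVP is 10.9 kcal/mol, for the pentafluorophenyl member it is 9.6 kcal/mol; the pentafluorophenyl member's is the lower by 1.3 kcal/mol.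

With the change of level the 2-fluorophenyl member's barrier moves by +2.1 kcal/mol and the pentafluorophenyl member's by +2.0 kcal/mol; with its sign, as the pentafluorophenyl member's barrier less the 2-fluorophenyl member's, the gap reads -1.2 kcal/mol and then -1.3 kcal/mol: a move of 0.1 kcal/mol.

Taking the counted pairs of the class together, 312 pairs of 247 reactions, a single barrier moves by a median of 2.2 kcal/mol, the gap of a pair by a median of 0.2 kcal/mol, signs left aside; eight of ten gaps stay within 0.6 kcal/mol; among the 99 pairs with a called gap at B3LYP-D3(BJ)/def2-SVP the order is the same at B3LYP-D3(BJ)/def2-TZVP for 81, the other way round for none and too close to call for 18; this pair is one of those counted.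

Turning to a further pair of the class, the gap at B3LYP-D3(BJ)/def2-TZVP is estimated as the gap at B3LYP-D3(BJ)/def2-SVP, plus or minus 0.6 kcal/mol in eight cases of ten; against a gap's 0.2 kcal/mol, a barrier's own median move is 2.2 kcal/mol: twice as much or more; how true either level is lies outside these numbers.

Here the gap moves by 0.1 kcal/mol, which is within the allowance of 0.6 kcal/mol; the order of the two holds, with the pentafluorophenyl member the lower at B3LYP-D3(BJ)/def2-SVP as at B3LYP-D3(BJ)/def2-TZVP.

How often such an estimate holds was counted on some computed cases of the class; for further cases it may hold less often.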